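`CCOC(=O)[C:7]#[N+:9][S-:3].COC(=O)[C:6]#[C:5]C(F)(F)F`

Question: starting from the two structures given, which bonds change, where does the transition state lie, and how high is the barrier?

Two new bonds have to be made, C7-C6 and S3-C5, and no bond has to be broken as drawn. C7-C6 joins a carbon of one molecule to an alkyne carbon of the other, and S3-C5 joins the sulfur atom to the remaining alkyne carbon. C7-N9 and C6-C5 are drawn as triple bonds on the left and as ring bonds on the right. The reaction as drawn is `CCOC(=O)[C:7]#[N+:9][S-:3].COC(=O)[C:6]#[C:5]C(F)(F)F>>CCOC(=O)[c:7]1[n:9][s:3][c:5](C(F)(F)F)[c:6]1C(=O)OC`.

As drawn, from left to right, this step is a 1,3-dipolar cycloaddition of a nitrile sulfide to an alkyne.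

In the left-hand molecule C7 carries the ethyl ester group and is triply bonded to N9, which bears a positive formal charge. N9 is joined to S3, which bears a negative formal charge. In the second molecule C6 carries the methyl ester group and C5 carries the trifluoromethyl group. In the product C5 keeps the trifluoromethyl group, C6 keeps the methyl ester group, and C7 keeps the ethyl ester group. The drawn product holds a five-membered ring. Going round it, the atoms are C7, N9, S3, C5 and C6, and C6 closes back onto C7. The drawn product carries no formal charge.

Throughout, energies are given in electronic energy at B3LYP-D3(BJ)/def2-SVP in the gas phase, unless something else is named, and a barrier is counted from the complex of the two partners. Also, charges are IAO charges and bond orders are Wiberg bond orders in the IAO basis. The path runs in one stage.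

Now look at C7-C6 and S3-C5 on the path: at 2% of the stretch of the path in which the bonds change the electronic energy at B3LYP-D3(BJ)/def2-SVP in the gas phase is 4.9 kcal/mol above the complex of the two partners, with C7-C6 at 2.81 Å (bond order 0.04), S3-C5 at 2.87 Å (0.09).

Where does the transition state lie? The transition state comes at 28% of the stretch of the path in which the bonds change. At that place the atoms to look at are again C7, C6, S3 and C5: at 28% of the stretch of the path in which the bonds change the electronic energy at B3LYP-D3(BJ)/def2-SVP in the gas phase is 7.4 kcal/mol above the complex of the two partners, with C7-C6 at 2.45 Å (bond order 0.17), S3-C5 at 2.62 Å (0.24). At 28% of that stretch the path is not yet at its end: the energy there lies 87.5 kcal/mol above the minimum at the product end of the path. The calculation gives a -80.1 kcal/mol reaction energy in electronic energy between the minima at the two ends of the path at B3LYP-D3(BJ)/def2-SVP in the gas phase.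

How high is the barrier on this path? The path has a barrier in electronic energy above the complex of the two partners at B3LYP-D3(BJ)/def2-SVP in the gas phase that comes to 7.4 kcal/mol. Right beside it stands a barrier in electronic energy above the complex of the two partners at ωB97M-V/def2-TZVP//B3LYP-D3(BJ)/def2-SVP in the gas phase that comes to 7.7 kcal/mol.

How far have the two forming bonds come at the transition state? The two forming bonds have made 17% of their change in bond order at the transition state, on average: by that measure (under 40% early, over 60% late) it is early; where it lies on the way, in per cent of the stretch, is another measure. B3LYP-D3(BJ)/def2-SVP puts this step's reaction energy too high: on the same geometries ωB97M-V/def2-TZVP gives -91.9 kcal/mol.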